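What bonds have to be made and broken in `N#Cc1cccc([C@@H:9]([CH3:6])[O:4][CH:2]=[O:3])c1>>N#Cc1cccc([CH:9]=[CH2:6])c1.[O:4]=[CH:2][OH:3]`, and what is each molecule on the two sides?

H6-C6 and C9-O4 have to break, and H6-O3 has to form. The step drawn here, read from left to right, is an ester pyrolysis (syn elimination of an acid from a carboxylic or carbonic ester). The reactant, `[CH3:6][C@@H:9]([O:4][CH:2]=[O:3])c1cccc(C#N)c1`, is a formate ester: O4 joins the formyl carbon C2 to C9, and O3 is the carbonyl oxygen on C2, which also has a hydrogen of its own. C9 is a stereocentre as drawn, and it bears one hydrogen, the methyl carbon C6 and an aromatic ring with a cyano group in the meta position. H6 is one of the three hydrogens on C6. The product side holds two molecules. The first, `[CH2:6]=[CH:9]c1cccc(C#N)c1`, is meta-cyanostyrene: C6-C9 rises to a double bond, C6 is now the methylene end of a vinyl group on the ring, and C9 is a stereocentre no more. The second, `[O:4]=[CH:2][OH:3]`, is formic acid, and its two oxygens have exchanged roles: C2-O3 drops to a single bond, with O3 now the hydroxyl oxygen carrying the former H6, while O4-C2 rises to a double bond, with O4 now the carbonyl oxygen. At the transition state the reacting atoms form a ring of six atoms: H6, C6, C9, O4, C2 and O3.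

Both reaction energies are taken between the separate, relaxed molecules of the two sides, the reactant side's energy being taken off the product side's; throughout this class one molecule becomes two; a single level serves throughout, B3LYP-D3(BJ)/def2-SVP in the gas phase, for geometries and harmonic frequencies too; 298.15 K, every species an ideal gas at 1 atm. The correction of this step is -14.0 kcal/mol: its reaction energy is 19.2 kcal/mol in electronic energy and 5.2 kcal/mol in free energy. The entropy term alone comes to -12.0 kcal/mol: two molecules move and turn freely where one did, and what was vibration is now free motion; zero-point energy and thermal enthalpy make up the other -2.0 kcal/mol of the correction. Class aside, over 8,144 computed steps in which one molecule becomes two, none larger than 24 non-hydrogen atoms, the corrections centre on a median of -15.1 kcal/mol, with four in five between -17.1 kcal/mol and -13.3 kcal/mol; for a similar step of a class not counted here: take 15.1 kcal/mol off its electronic reaction energy; margin 2.0 kcal/mol. That margin comes from the steps counted, most of which lose a small molecule, and does not hold for every class: many steps that split a molecule take off about 18 kcal/mol. In this class by itself 226 steps are counted: a median correction of -14.9 kcal/mol, with four in five from -15.9 kcal/mol to -14.0 kcal/mol; the step told here stands at the upper end of that range. The reaction energy in free energy of a further step of this class is estimated by its electronic reaction energy less 14.9 kcal/mol, the margin being 1.0 kcal/mol (how far that range reaches from its median); a margin here is on the correction alone, not on the reaction energy's own accuracy. The coarser rule, worked on this step, gives 4.1 kcal/mol where the calculation has 5.2 kcal/mol: 1.1 kcal/mol apart, inside the coarser rule's margin of 2.0 kcal/mol. Worked with the class's median, 19.2 kcal/mol less 14.9 kcal/mol comes to 4.3 kcal/mol, 0.9 kcal/mol from the computed 5.2 kcal/mol, inside the class's margin of 1.0 kcal/mol; here the class's rule comes nearer.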